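Three bonds have to be accounted for between `C=[N:4][O:7][CH2:8][C:3](=O)C(C)N` and its products. C3-N4 forms, C8-C3 breaks, and O7-N4 breaks. What is left is `C=[N:4][C:3](=O)C(C)N` beside `[O:7]=[CH2:8]`.

What do the drawn structures say about the reacting atoms? C3 is a ketone carbon, bonded to C8 on one side and to a carbon that bears a methyl and an amino group on the other. N4 is the nitrogen of a methylene imine and is bonded to O7. C8 is a methylene group between O7 and C3. In the reactant these four atoms stand in a chain, N4 to O7 to C8 to C3, so a new contact between its two outer atoms closes a ring of four reacting atoms at the saddle point. C8-O7, drawn single in the reactant, rises to a double bond in the product.

What has to be known next is where these numbers come from.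

The saddle point and the energies are the RGD1 data set's: electronic energies at B3LYP-D3/TZVP in the gas phase, each side as the set optimised it, each molecule on its own. The set assigned the saddle point to this reaction with a trained classifier and reports no path followed from it at a DFT level. Bond orders (Wiberg, IAO basis) and IAO charges are ours, at B3LYP-D3(BJ)/def2-SVP on the set's geometries.

How close are the four atoms to one another at the saddle point? The optimised structure has lengths of 1.60 Å for C3-N4 and 1.76 Å for C8-C3 and 1.74 Å for O7-N4 at the transition state.

Distances alone do not tell how far each bond has changed, so which share of its change does each one show? By the bond orders, C3-N4 stands at 63% of its change in bond order, while C8-C3 stands at 37% of its change in bond order. For the third bond, O7-N4 stands at 40% of its change in bond order.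

How do the new bond and the breaking carbon-carbon bond compare? C3-N4 is further along than C8-C3 at the transition state. And the two breaking bonds with each other? O7-N4 and C8-C3 are about equally far along at the transition state, and the bond order of C8-C3 at the transition state, 0.60, and that of O7-N4, 0.61, are about the same.

What of the carbon-oxygen bond that turns into the carbonyl of the small product? The analysis assigns it a C8-O7 bond order of 1.18 at the transition state.

Does the saddle point look like one side or the other? As a whole, on average the three forming and breaking bonds stand at 47% of their change in bond order, and the transition state is central. How evenly the changes are spread is put by a synchronicity of 0.82 at the transition state.

Only now the question of cost: how high is the climb into this four-membered arrangement? The calculation finds a barrier above the reactant that comes to 57.5 kcal/mol.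

How do the two sides compare? The computed balance is a reaction energy of -15.0 kcal/mol.

And what does the way back ask for? For the back reaction there is a reverse barrier above the separate products that comes to 72.5 kcal/mol.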